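`N#C[C:3]1(C#N)[CH2:2][N:8]1c1ccccc1`

Two cyano groups sit on C3, a phenyl group sits on N8, and C2 carries nothing but two hydrogens. The reactant is a three-membered ring of two carbons and one nitrogen. C3, C2 and N8 are its ring atoms, and every substituent stands outside the ring.

Which bond of that ring opens? The reaction as drawn is `N#C[C:3]1(C#N)[CH2:2][N:8]1c1ccccc1>>N#C[C-:3](C#N)[N+:8](c1ccccc1)=[CH2:2]`. On the left the ring is closed; on the right N8 is the one heavy neighbour of C2. C3-C2 breaks. N8-C2 rises to a double bond. The third ring bond, from the cyano-bearing carbon to the nitrogen, stands on both sides, so the ring becomes an open chain of three atoms with the nitrogen in the middle.

Where do the electrons end up, as drawn? C3-C2 breaks with its pair staying on C3, which bears a formal negative charge in the product. The lone pair of N8 becomes the second bond to C2, and N8 bears a formal positive charge. C3 ends with three neighbours, the two cyano carbons and N8, and N8 has three as well, with its phenyl group still in place. The two formal charges cancel, and the reactant has none. No atom leaves and none arrives: reactant and product are isomers, and C2 keeps both its hydrogens.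

How high is the pass from the closed ring to the open chain? Energies are electronic, at B3LYP-D3(BJ)/def2-SVP; the barrier is counted from the minimum at the reactant end of the path; each number in a solvent rests on single points at the gas-phase geometries and is set against the gas phase; 0.5 kcal/mol or less counts as about the same. The calculation finds a barrier of 24.3 kcal/mol in the gas phase for this ring opening.

In the conductor-like model acetonitrile lowers the barrier by 2.0 kcal/mol and toluene lowers it by 0.9 kcal/mol. In SMD acetonitrile lowers the barrier by 1.8 kcal/mol and toluene lowers it by 1.2 kcal/mol. Which of the two continuum models is used, the conductor-like one or SMD, moves the barrier by no more than 0.5 kcal/mol for either solvent.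

Which atoms take part in the change of bonds? Charges are IAO charges. The labelled atoms are C3, the carbon bearing the two cyano groups, C2, the methylene carbon, and N8, the nitrogen bearing the phenyl group; at them C3-C2 breaks and N8-C2 gains double-bond character. The labelled atoms bear 0.15 e less charge, whatever its sign, at the transition state than at the reactant end of the path. Take 100 steps computed alike whose labelled atoms bear over 0.10 e less charge, signs aside, at the transition state: acetonitrile in the conductor-like model lowers the barrier in 31 of them, leaves it about the same in 36 and raises it in 33; this step is among the 31 with the lower barrier; in SMD acetonitrile lowers this step's barrier. B3LYP-D3(BJ)/def2-SVP puts this step's gas-phase barrier too low: on the same geometries ωB97M-V/def2-TZVP gives 32.3 kcal/mol.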